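The bonds that have to be made in `CC(C)(C)[N:8]=[N+:3]=[N-:9].C[C:5]#[C:4]Br>>CC(C)(C)[n:8]1[n:3][n:9][c:4](Br)[c:5]1C` are N8-C5 and N9-C4. The step drawn here, read from left to right, is a 1,3-dipolar cycloaddition of an azide to an alkyne. The left side holds two molecules. `CC(C)(C)[N:8]=[N+:3]=[N-:9]` is tert-butyl azide, a chain of three nitrogen atoms, N8, N3 and N9, with the tert-butyl group on N8; as drawn, N8-N3 and N3-N9 are both double bonds, with a formal positive charge on N3 and a formal negative charge on N9. `C[C:5]#[C:4]Br` is a bromoalkyne: C5 and C4 are joined by a triple bond, C5 bears a methyl group and C4 bears a bromine atom. The right side holds one molecule, `C[c:5]1[c:4](Br)[n:9][n:3][n:8]1C(C)(C)C`, a neutral triazole with a five-membered ring of N8, N3, N9, C4 and C5. No bond is gone outright: C5-C4, a triple bond on the left, and N8-N3 and N3-N9 are ring bonds on the right. The new bond N8-C5 joins the nitrogen atom that bears the tert-butyl group to the carbon atom that bears the methyl group. The new bond N9-C4 joins the terminal nitrogen atom of the azide to the carbon atom that bears the bromine atom. Both reaction energies are differences between the separate, relaxed molecules of the two sides, product side less reactant side; everything here is at B3LYP-D3(BJ)/def2-SVP in the gas phase, the geometries and harmonic frequencies too; the class is one in which two molecules become one; each species counts as an ideal gas at 1 atm, 298.15 K. The electronic reaction energy of this step, -73.6 kcal/mol, becomes -55.8 kcal/mol in free energy: the correction amounts to +17.8 kcal/mol. The entropy term alone comes to +14.5 kcal/mol: the product is one molecule where two moved and turned freely, and that motion is now vibration; zero-point energy and thermal enthalpy make up the other +3.3 kcal/mol of the correction. Over all 22,021 computed steps in which two molecules become one, whatever their class, none larger than 28 non-hydrogen atoms, the middle one of the corrections is +18.1 kcal/mol; four in five stay between +16.1 kcal/mol and +19.7 kcal/mol; where no class is known, add 18.1 kcal/mol to the electronic reaction energy and keep a margin of 2.0 kcal/mol. The margin is too narrow for some kinds of joining, though, whose correction is only about 15 kcal/mol. In this class by itself 427 steps are counted: a median correction of +18.3 kcal/mol, with four in five from +16.9 kcal/mol to +19.8 kcal/mol; the step told here stands inside that range. For a further step of the class: add 18.3 kcal/mol to its electronic reaction energy to obtain the one in free energy; margin 1.5 kcal/mol (how far that range reaches from its median); what the margin covers is the correction's spread, not the error of a reaction energy. For this step the count of molecules alone leads to -55.5 kcal/mol, the calculation to -55.8 kcal/mol: a gap of 0.3 kcal/mol, inside the count's margin of 2.0 kcal/mol. With the class known, -73.6 kcal/mol plus 18.3 kcal/mol comes to -55.3 kcal/mol, which leaves 0.5 kcal/mol to the computed -55.8 kcal/mol, inside the class's margin of 1.5 kcal/mol; the nearer estimate is the coarser one.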